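`c1ccccc1N1CCN(CC1)[C@H]1[C@H](C[N:7](Cc2ccccc2)CC1)O.[CH3:8][Br:2]`

Two bonds to track, N7-C8 and C8-Br2, in `c1ccccc1N1CCN(CC1)[C@H]1[C@H](C[N:7](Cc2ccccc2)CC1)O.[CH3:8][Br:2]>>O[C@H]1C[N@@+:7](Cc2ccccc2)([CH3:8])CC[C@H]1N1CCN(c2ccccc2)CC1.[Br-:2]`. On the left N7 is a neutral ring nitrogen carrying the benzyl group, and C8 is the methyl carbon of the bromomethane. On the right N7 bears a positive charge and carries C8 as well, and Br2 stands alone as bromide. So N7-C8 forms and C8-Br2 breaks. The rest of the substrate, with its hydroxyl group and the second ring carrying the phenyl group, keeps all its bonds.

What happens here is an SN2 attack on an alkyl halide by a tertiary amine.

Open questions for later me: how high does the barrier lie? Does one saddle point carry one number or several? Which kind of energy goes with each number, and what is the reference?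

For these notes, the zero is the isolated molecules, in gas-phase electronic energy, where nothing else is named. The source of the structures and energies is a neural network potential, OrbMol v2.

The step has a barrier that comes to 20.9 kcal/mol in electronic energy above the separated molecules. The barrier comes from one starting conformer.

Now the kind of energy. Treating low modes after Grimme means placing each vibration's entropy between that of a harmonic oscillator and that of a free rotor, the softer the vibration the closer to the rotor, while zero-point energy and enthalpy stay harmonic. The same saddle point then carries a barrier that comes to 34.8 kcal/mol in free energy (low modes treated after Grimme, at 298 K and 1 atm) above the isolated molecules. The barrier from the separated molecules goes up by 13.9 kcal/mol once free energy is used instead of electronic energy.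

Next, the reference. Are the two molecules taken apart, or held as a pair at the minimum on the reactant side? The saddle point also carries a barrier that comes to 27.2 kcal/mol in electronic energy above the complex of both partners. From the complex of the two partners the electronic barrier is 6.3 kcal/mol higher than from the separate molecules. Last entry for this pair reference: the saddle point has a barrier that comes to 29.5 kcal/mol in free energy above the two partners' complex. The potential stands in for ωB97M-V/def2-TZVPD.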